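You have two bonds to make in `C/[N+:3]([CH2-:6])=[CH:7]\C.CCC[C:2]#[C:1]C>>CCC[C:2]1=[C:1](C)[CH2:6][N:3](C)[C@H:7]1C`: C7-C2 and C6-C1. Does any bond have to break? None does. What you have instead are two bonds that lose order as drawn: C7-N3 drops to a single bond, and C2-C1, triple on the left of the arrow, is double on the right.

Now read the partners atom by atom. Take `C/[N+:3]([CH2-:6])=[CH:7]\C`. N3 bears a methyl group and a formal positive charge. It is double-bonded to C7, which bears a methyl group and one hydrogen, and single-bonded to C6, a methylene end with a formal negative charge. The other partner is `CCC[C:2]#[C:1]C`, and its triple bond joins C1, which bears a methyl group, to C2, which bears a propyl chain.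

Which atom goes to which? C7 goes to C2 and C6 goes to C1, and you can read that off `CCC[C:2]1=[C:1](C)[CH2:6][N:3](C)[C@H:7]1C`. Notice that C6 and C7 both sit on N3, and C1 and C2 are neighbours, so the two new bonds close one ring. What ring do you get? One of five atoms: N3, C6, C1, C2 and C7. What about the charges? The product has no formal charge on N3 or C6. C2 keeps its propyl chain, C1 its methyl group, and C7 and N3 keep theirs too.

The step drawn here, read from left to right, is a 1,3-dipolar cycloaddition of an azomethine ylide to an alkyne.

To follow it, you need two conventions. Here the level is B3LYP-D3(BJ)/def2-SVP in the gas phase, energies are told in electronic energy and a barrier is measured from the complex of the two partners, save where something else is named. The bond orders are of Wiberg's kind, in the IAO basis.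

Now watch C7-C2 and C6-C1: once 1% of the stretch of the path in which the bonds change lies behind, the electronic energy at B3LYP-D3(BJ)/def2-SVP in the gas phase has come to 2.6 kcal/mol above the complex of the two partners; C7-C2 measures 2.89 Å (bond order 0.05), C6-C1 measures 2.90 Å (0.05). Where does the transition state lie? The transition state lies at 31% of the stretch of the path in which the bonds change. How far have the bond changes come there? Judged by how far the bond changes have come at the transition state, 18% on average (under 40% early, over 60% late), the transition state is early; the per cent of the stretch says where it lies on the way, which is another measure. How high is the barrier? The path has a barrier that comes to 4.6 kcal/mol above the complex of the two partners, in electronic energy at B3LYP-D3(BJ)/def2-SVP in the gas phase. Beside it stands a barrier that comes to 5.5 kcal/mol above the complex of the two partners, in electronic energy at ωB97M-V/def2-TZVP//B3LYP-D3(BJ)/def2-SVP in the gas phase.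

Now look again at C7-C2 and C6-C1: once 76% of the stretch of the path in which the bonds change lies behind, the electronic energy at B3LYP-D3(BJ)/def2-SVP in the gas phase has come to 25.4 kcal/mol below the complex of the two partners; C7-C2 measures 2.02 Å (bond order 0.72), C6-C1 measures 1.84 Å (0.80). The path goes on beyond the point at 76% of that stretch: the energy there is still 47.3 kcal/mol above the minimum at the product end of the path. The calculation gives a reaction energy of -72.7 kcal/mol between the minima at the two ends of the path, in electronic energy at B3LYP-D3(BJ)/def2-SVP in the gas phase.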